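The bonds to make and break can be read off the drawn step, `FC(F)(F)c1cccc(CC[S@H+:3][SiH2-:4])c1>>FC(F)(F)c1cccc(CC[S:3][SiH3:4])c1`: Si4-H3 forms and S3-H3 breaks. The step drawn here, read from left to right, is a shift of a hydrogen from sulfur to silicon in the Lewis adduct of a silylene with a single thiol molecule, the second half of the insertion into the S-H bond, computed in the gas phase.

Which groups stand on the reacting atoms? In the reactant, S3 carries a formal plus charge and holds H3, Si4 and a chain of two methylene groups. That chain leads to a benzene ring with a trifluoromethyl group in the meta position. Si4 carries a formal minus charge and two hydrogens besides. In the product both formal charges are gone, S3 has two single bonds, and Si4 holds three hydrogens. H3 therefore has to pass from S3 to the atom next to it.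

How long are the two bonds on the way across? The reactant end has an S3-H3 distance of 1.35 Å at the reactant end of the path. At the saddle point, the optimised structure has 1.68 Å for Si4-H3 and 1.60 Å for S3-H3 at the transition state. The new bond then settles at an Si4-H3 distance of 1.49 Å at the product end of the path.

From here on, by bond order is meant the Wiberg bond order in the IAO basis, by charge the IAO charge, at B3LYP-D3(BJ)/def2-SVP. Which of the two bonds has come further at the saddle point? The structure there carries a bond order of 0.51 for Si4-H3 at the transition state and a bond order of 0.46 for S3-H3. Si4-H3 has made 55% of its change in bond order, and S3-H3 has made 54% of its change in bond order. Si4-H3 and S3-H3 are about equally far along at the transition state, with a synchronicity of 1.00 at the transition state.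

Where does this point lie between reactant and product? This is a central transition state, and the path runs in one stage.

What becomes of the two formally charged atoms during the transfer? The reactant has Si4 with a charge of -0.06 e at the reactant end of the path beside S3 with a charge of 0.20 e. The saddle point has Si4 with a charge of 0.17 e at the transition state beside S3 with a charge of -0.04 e. Between those two atoms the drawing shows a single bond on both sides, and the transition state has a bond order of 0.77 for Si4-S3.

How high is the climb, and where does the step end? For the energies, what follows is electronic energy at M06-2X/def2-TZVP on geometries from B3LYP-D3(BJ)/def2-SVP in the gas phase, with each barrier counted from the minimum at the reactant end of the path, wherever nothing else is named. Carrying H3 across costs a 16.8 kcal/mol barrier above the minimum at the reactant end of the path, in electronic energy at M06-2X/def2-TZVP//B3LYP-D3(BJ)/def2-SVP in the gas phase. The step ends with a reaction energy of -47.8 kcal/mol between the minima at the two ends of the path, in electronic energy at M06-2X/def2-TZVP//B3LYP-D3(BJ)/def2-SVP in the gas phase.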